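How high is the barrier for `C1CC1[N+:2](=[CH2:7])[O-:8].C[C:1]#[C:6]c1ccccc1Cl>>C[C:1]1=[C:6](c2ccccc2Cl)[O:8][N:2](C2CC2)[CH2:7]1`, and what can somebody work out about its transition state from the structures alone?

The forecaster thought that the unsubstituted carbon C7 would be the more exposed end of its molecule, and mistook it for the more nucleophilic end, which in a nitrone is the oxygen. On that view, C7 should attach to C1, the alkyne carbon with only a methyl group on it.

Before we follow that reasoning further, read what is drawn. N2 carries the cyclopropyl ring and a positive charge, and it is bonded to both C7 and O8. O8 carries the negative charge. In the other molecule a triple bond joins C1, which bears the methyl group, to C6, which bears the ring with the ortho chlorine. The two new bonds are C7-C1 and O8-C6. C7-N2 drops to a single bond. The product is a five-membered ring of C1, C6, O8, N2 and C7 that keeps a double bond between the two alkyne carbons.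

Now back to the forecaster. It reasoned that O8 would have the harder reach to C6. It reasoned that the aryl ring on C6 would conjugate with the triple bond and stand near the line of approach. The ortho chlorine should add to that trouble. From this the forecaster expected a shorter C7-C1 at the transition state and a longer O8-C6.

For the barrier, the forecaster reasoned that bending the linear alkyne toward the ring geometry should cost energy. It expected a further cost from the lost conjugation and from the groups on the alkyne. It guessed a free-energy barrier counted from the complex of the two molecules. The forecaster concluded that the transition state would be central because both forming bonds would still be long and the alkyne only moderately bent.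

Now to what was computed. You asked how high, and we will get there by way of the geometry, the bonds and the energies, in that order.

The step drawn here, read from left to right, is a 1,3-dipolar cycloaddition of a nitrone to an alkyne.

Partner A is `[CH2:7]=[N+:2]([O-:8])C1CC1`, which bears N2, C7 and O8, and partner B is `C[C:1]#[C:6]c1ccccc1Cl`, which bears C1 and C6.

With those names settled, we can walk to the saddle point of this path, which has a single imaginary frequency of 385i cm-1. Take the carbon-carbon contact: the optimised structure has C7-C1 at 2.09 Å at the transition state. The forecast of 2.20 Å for C7-C1 is 0.11 Å longer than the calculated value and counts as a hit. For comparison, the finished ring carries C7-C1 at 1.51 Å at the product end of the path.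

Across the ring, the computed saddle point shows O8-C6 at 2.27 Å at the transition state. The forecast of 2.40 Å for O8-C6 is 0.13 Å longer than the calculated value and counts as a hit. The finished ring holds O8-C6 at 1.38 Å at the product end of the path. The motion along the imaginary mode can be divided between these two contacts. Of the stretching of the two forming bonds in the imaginary mode, C7-C1 makes up 79%.

Lengths alone leave open how far the bonding has come, so we need one more measure. Charges are IAO charges and bond orders are Wiberg bond orders in the IAO basis, at B3LYP-D3(BJ)/def2-SVP. On that measure the saddle point carries a bond order of 0.39 for C7-C1 at the transition state and a bond order of 0.24 for O8-C6. The bonds already present in the drawn molecules stand at a bond order of 1.35 for C7-N2, a bond order of 2.36 for C1-C6 and a bond order of 1.26 for N2-O8. C7-C1 stands at 39% of its change in bond order, and O8-C6 stands at 24% of its change in bond order. The two forming bonds have made 31% of their change in bond order on average. The blind forecast that the transition state would be central does not hold: this is an early transition state.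

Follow the path as a whole next: along the path the bonds change in one stage, and along the path C7-C1 changes before O8-C6. A word on charge belongs here as well. Partner A has given up 0.04 e of charge at the transition state, and partner B has taken up 0.04 e of charge at the transition state.

Now we can turn to the energies. Here the level is ωB97M-V/def2-TZVP//B3LYP-D3(BJ)/def2-SVP in the gas phase, energies are told in free energy (harmonic, 1 atm) and a barrier is measured from the complex of the two partners, save where something else is named. Bending the two partners into their saddle-point shapes has a price. The electronic distortion energy of partner A at B3LYP-D3(BJ)/def2-SVP in the gas phase, 12.2 kcal/mol, and that of partner B, 12.0 kcal/mol, are about the same. Against that price stands an electronic interaction energy of -16.1 kcal/mol between the two distorted partners at the transition state at B3LYP-D3(BJ)/def2-SVP in the gas phase. The frontier orbitals can pair in two ways. The gap from the HOMO of partner B to the LUMO of partner A at B3LYP-D3(BJ)/def2-SVP, 5.6 eV, is larger than the gap from the HOMO of partner A to the LUMO of partner B at B3LYP-D3(BJ)/def2-SVP, 5.0 eV.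

Closing the ring comes with a -31.3 kcal/mol reaction energy at ωB97M-V/def2-TZVP//B3LYP-D3(BJ)/def2-SVP in the gas phase, in free energy (harmonic, 1 atm), between the minima at the two ends of the path. That leaves the pass itself, and it can be counted in two ways. One count gives an 8.2 kcal/mol barrier at B3LYP-D3(BJ)/def2-SVP in the gas phase, in electronic energy, above the separated molecules. The height you asked about is a 24.2 kcal/mol barrier at ωB97M-V/def2-TZVP//B3LYP-D3(BJ)/def2-SVP in the gas phase, in free energy (harmonic, 1 atm), above the complex of the two partners. The blind forecast of 23.0 kcal/mol for the barrier in free energy (harmonic, 1 atm) above the complex of the two partners at ωB97M-V/def2-TZVP//B3LYP-D3(BJ)/def2-SVP in the gas phase lies 1.2 kcal/mol under the calculated value and counts as a hit.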